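`c1cc([C@@H:3]([C:1]#[CH:9])[O:8][CH:5]=[CH2:4])ccn1`

C4-C9 and O8-C3 are the two bonds at stake in `c1cc([C@@H:3]([C:1]#[CH:9])[O:8][CH:5]=[CH2:4])ccn1>>c1cc([CH:3]=[C:1]=[CH:9][CH2:4][CH:5]=[O:8])ccn1`. As drawn, from left to right, this step is a propargyl Claisen-type [3,3]-sigmatropic rearrangement to an allene.

What does the reactant `[CH:9]#[C:1][C@@H:3]([O:8][CH:5]=[CH2:4])c1ccncc1` hold at its reacting atoms? C3 is a stereocentre bearing one hydrogen, a pyridine ring, the oxygen O8 and an ethynyl group. The pyridine ring is joined to C3 through its carbon opposite the ring nitrogen. In the ethynyl group, C1 is triple-bonded to the terminal C9, which bears one hydrogen. O8 also carries a vinyl group: C5 bears one hydrogen and is double-bonded to the methylene end C4.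

Which atoms join, and which part? Along the chain C9, C1, C3, O8, C5, C4, the two end atoms are C9 and C4. C4-C9 forms between them. O8-C3 breaks in the same step, and the oxygen parts from C3. At the saddle point the reacting atoms form a ring of six atoms.

What becomes of the other bonds along that chain? C5-O8 rises to a double bond, and C4-C5 drops to a single bond. C3-C1 rises to a double bond, and C1-C9 drops from triple to double.

What is new in the product `[O:8]=[CH:5][CH2:4][CH:9]=[C:1]=[CH:3]c1ccncc1`? It is an allene with C1 at its centre, and it has an aldehyde group at C5. C3, at one allene end, bears the pyridine ring and one hydrogen. C9, at the other end, bears its hydrogen and the methylene C4, which links it to the aldehyde carbon C5.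

Gas phase, electronic energies, barriers from the reactant at its lowest located minimum; the geometries come from B3LYP-D3(BJ)/def2-SVP. This step's barrier is 24.7 kcal/mol at B3LYP-D3(BJ)/def2-SVP and 22.7 kcal/mol at B3LYP-D3(BJ)/def2-TZVP: it moves by -2.0 kcal/mol. The class's own record, 112 steps computed alike: a median move of -1.1 kcal/mol, eight of ten from -1.8 kcal/mol to +0.3 kcal/mol: this step lies under the lower end of that span. What to allow for on a next step of this class computed alike: 1.4 kcal/mol around the barrier at B3LYP-D3(BJ)/def2-SVP with the class's median added, as in eight of ten or more of these steps. This step's own sum, 23.6 kcal/mol, misses its barrier at B3LYP-D3(BJ)/def2-TZVP by 0.9 kcal/mol: within the allowance; the allowance is the longer of the span's two sides, so a step beyond the span's nearer end can still lie within the allowance; without the median added the miss is 2.0 kcal/mol; this step is itself among the 112 steps counted.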